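`C[O:4][C:7]Cl.CC(C)[SiH:8](C)C`

What has to be known before anyone quotes a barrier? Start with the atoms themselves. C7 carries a chlorine and O4, the oxygen of a methoxy group, and nothing else. Si8 carries H8, two methyl groups and an isopropyl group. The step as drawn runs `C[O:4][C:7]Cl.CC(C)[SiH:8](C)C>>CC(C)[Si:8](C)(C)[C@@H:7](Cl)[O:4]C`. The step drawn here, read from left to right, is an insertion of a singlet carbene into the Si-H bond of a hydrosilane. C7-Si8 and C7-H8 form, and Si8-H8 breaks. In the product, C7 carries chlorine, O4, the former H8 and Si8, four neighbours where the reactant drew two, and Si8 keeps its three carbon groups.

That path has one saddle point, yet a sceptic still has to ask what "the barrier" refers to. Which kind of energy is meant? From which zero is it counted? Each quoted figure has to answer both questions, or it says nothing that can be checked.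

Here the level is ωB97M-V/def2-TZVP//B3LYP-D3(BJ)/def2-SVP in the gas phase, energies are told in electronic energy and a barrier is measured from the separated molecules, save where something else is named. The bare electronic energy comes with a barrier that comes to 8.4 kcal/mol in electronic energy above the separated molecules at ωB97M-V/def2-TZVP//B3LYP-D3(BJ)/def2-SVP in the gas phase.

What happens to that figure once the vibrations enter? Zero-point energy brings a barrier that comes to 9.0 kcal/mol in electronic energy with zero-point energy above the separated molecules at ωB97M-V/def2-TZVP//B3LYP-D3(BJ)/def2-SVP in the gas phase. And what about thermal motion? Enthalpy yields a barrier that comes to 8.7 kcal/mol in enthalpy above the separated molecules at ωB97M-V/def2-TZVP//B3LYP-D3(BJ)/def2-SVP in the gas phase. Is free energy a different matter? The harmonic free energy delivers a barrier that comes to 21.6 kcal/mol in free energy (harmonic, 1 atm) above the separated molecules at ωB97M-V/def2-TZVP//B3LYP-D3(BJ)/def2-SVP in the gas phase.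

How are the softest vibrations handled in that number, and does the handling matter? Low modes after Grimme means that the entropy of each vibration is placed between that of a harmonic oscillator and that of a free rotor, the softer vibration lying closer to the rotor, while zero-point energy and enthalpy stay harmonic. That treatment returns a barrier that comes to 22.2 kcal/mol in free energy (low modes after Grimme, 1 atm) above the separated molecules at ωB97M-V/def2-TZVP//B3LYP-D3(BJ)/def2-SVP in the gas phase.

Which standard state do these free energies refer to? A change of standard state gives the harmonic treatment a barrier that comes to 19.7 kcal/mol in free energy (harmonic, 1 M) above the separated molecules at ωB97M-V/def2-TZVP//B3LYP-D3(BJ)/def2-SVP in the gas phase. For low modes after Grimme, the corresponding figure is a barrier that comes to 20.3 kcal/mol in free energy (low modes after Grimme, 1 M) above the separated molecules at ωB97M-V/def2-TZVP//B3LYP-D3(BJ)/def2-SVP in the gas phase.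

All of these count from the separated molecules. Is that the right zero? The two partners also form a complex, and the count can begin there instead. From that complex, the calculation has a barrier that comes to 12.2 kcal/mol in electronic energy above the complex of the two partners at ωB97M-V/def2-TZVP//B3LYP-D3(BJ)/def2-SVP in the gas phase. With low modes after Grimme, the same starting point carries a barrier that comes to 14.0 kcal/mol in free energy (low modes after Grimme, 1 atm) above the complex of the two partners at ωB97M-V/def2-TZVP//B3LYP-D3(BJ)/def2-SVP in the gas phase.

How far apart do the two zeros lie? Counted from the complex of the two partners the barrier in electronic energy at B3LYP-D3(BJ)/def2-SVP in the gas phase is 6.2 kcal/mol higher than counted from the separated molecules. The depth of the complex is no sharp number here: in a double-zeta basis close partners borrow each other's basis functions, and that lowers both the complex and the transition state by a few kcal/mol against the separated molecules.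

Where does the step lead? The path shows a reaction energy that comes to -60.3 kcal/mol in electronic energy between the minima at the two ends of the path at B3LYP-D3(BJ)/def2-SVP in the gas phase. The step has a reaction energy that comes to -59.8 kcal/mol in electronic energy between the minima at the two ends of the path at ωB97M-V/def2-TZVP//B3LYP-D3(BJ)/def2-SVP in the gas phase.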